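`C[C:4](N)=[CH2:3].C[CH2:1]/[N:7]=[CH:8]/N`

Two bonds have to be made, C3-H1 and C4-C8, and one has to be broken, C1-H1. Drawn out, the partners are `[CH2:3]=[C:4](C)N`, with an amino group and a methyl group on C4 and a methylene end at C3, and `C[CH2:1]/[N:7]=[CH:8]/N`, with an amino group on C8 and an ethyl group on N7. The methylene carbon of that ethyl group is C1, and it carries H1. So H1 leaves C1 and ends up on C3, while C4 bonds to C8. Around those changes, C1-N7 rises to a double bond, C8-N7 drops to a single bond and C4-C3 drops to a single bond. The product is `C/[CH:1]=[N:7]\[CH:8](N)[C:4](C)([CH3:3])N`, in which C8 keeps its amino group and is now joined to C4.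

At the saddle point the reacting atoms C1, H1, C3, C4, C8 and N7 form a ring of six atoms. That saddle point and the minima on both sides were optimised at B3LYP-D3(BJ)/def2-SVP, and every other level here is a single point on those structures. I want to ask two things before trusting a figure for this step. How high is the barrier? And how far does that figure depend on the level behind it?

Energies are given in electronic energy at B3LYP-D3(BJ)/def2-SVP in the gas phase, unless something else is named, and a barrier is counted from the separated molecules. Starting with the level that located the structures, the calculation gives a barrier in electronic energy above the separated molecules at B3LYP-D3(BJ)/def2-SVP in the gas phase that comes to 33.3 kcal/mol. Taking those structures to a second level, we get a barrier in electronic energy above the separated molecules at M06-2X/def2-TZVP//B3LYP-D3(BJ)/def2-SVP in the gas phase that comes to 43.5 kcal/mol. A third level, again on those structures, returns a barrier in electronic energy above the separated molecules at ωB97M-V/def2-TZVP//B3LYP-D3(BJ)/def2-SVP in the gas phase that comes to 45.9 kcal/mol.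

Now the shifts, in the same order. Going from B3LYP-D3(BJ)/def2-SVP to M06-2X/def2-TZVP//B3LYP-D3(BJ)/def2-SVP, in electronic energy in the gas phase, raises the barrier, counted from the separated molecules, by 10.2 kcal/mol. For the remaining level, going from B3LYP-D3(BJ)/def2-SVP to ωB97M-V/def2-TZVP//B3LYP-D3(BJ)/def2-SVP, in electronic energy in the gas phase, raises the barrier, counted from the separated molecules, by 12.6 kcal/mol.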